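Question: what is the barrier of the step `C/[C:1](C1CC1)=[S+:6]\[O-:5].COC(=O)[CH:8]=[CH2:2]>>COC(=O)[C@H:8]1[C@:1](C)(C2CC2)[S:6][O:5][CH2:2]1`, and how does its number change with the way it is quoted?

In `C/[C:1](=[S+:6]\[O-:5])C1CC1`, C1 carries a methyl group and a cyclopropyl group and is double-bonded to S6, which bears the terminal oxygen O5. In `[CH2:2]=[CH:8]C(=O)OC`, C8 carries the ester group and C2 is a methylene end. Two bonds form, C1-C8 and O5-C2. The product `COC(=O)[C@@H]1COS[C@@]1(C)C1CC1` has a five-membered ring.

As drawn, from left to right, this step is a 1,3-dipolar cycloaddition of a sulfine (a thiocarbonyl oxide) to an alkene.

From the structures one would expect C1 to become a fully substituted centre on bonding to C8. The forecaster reasoned that this would cost energy and push the barrier upward. It reasoned that the cyclopropyl group would also lose conjugative stabilization as C1 pyramidalizes. It also reasoned that the electron-poor alkene would be a reasonable orbital match for the sulfine carbon, which it took to be nucleophilic, probably mistakenly, as a sulfine's nucleophilic end is usually the oxygen. It expected O5 to keep the second new bond cheap by attacking the terminal carbon C2.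

For the reaction energy, the forecaster reasoned that trading two pi bonds for two sigma bonds would be strongly favourable. It expected the modest strength of the sulfur-oxygen and carbon-sulfur single bonds to eat into that gain. It expected the cost of the ring, the fully substituted centre and the lost cyclopropyl conjugation to do the same.

Now to the energies. Barriers are counted from the separated molecules; unless something else is named they are given in electronic energy, in the gas phase, at ωB97M-V/def2-TZVP//B3LYP-D3(BJ)/def2-SVP. The path computed for this step runs through the exo saddle point. Across the levels on one geometry, the barrier in electronic energy above the separated molecules in the gas phase, always with the saddle point and the minima on both sides as optimised at B3LYP-D3(BJ)/def2-SVP, comes to 8.9 kcal/mol at B3LYP-D3(BJ)/def2-SVP, 18.7 kcal/mol at B3LYP-D3(BJ)/def2-TZVP, 20.1 kcal/mol at M06-2X/def2-TZVP, 14.4 kcal/mol at ωB97X-D/def2-SVP and 20.6 kcal/mol at ωB97M-V/def2-TZVP. On the last of these values, the blind forecast of 16.0 kcal/mol for the barrier in electronic energy above the separated molecules at ωB97M-V/def2-TZVP//B3LYP-D3(BJ)/def2-SVP in the gas phase was 4.6 kcal/mol too low.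

Set against the geometry's own level, going from B3LYP-D3(BJ)/def2-SVP to B3LYP-D3(BJ)/def2-TZVP//B3LYP-D3(BJ)/def2-SVP, in electronic energy in the gas phase, raises the barrier, counted from the separated molecules, by 9.8 kcal/mol. In the same comparison, going from B3LYP-D3(BJ)/def2-SVP to ωB97X-D/def2-SVP//B3LYP-D3(BJ)/def2-SVP, in electronic energy in the gas phase, raises the barrier, counted from the separated molecules, by 5.5 kcal/mol. Likewise, going from B3LYP-D3(BJ)/def2-SVP to M06-2X/def2-TZVP//B3LYP-D3(BJ)/def2-SVP, in electronic energy in the gas phase, raises the barrier, counted from the separated molecules, by 11.2 kcal/mol.

The continuum media come last. Going from the gas phase to a conductor-like polarizable continuum model of acetonitrile at B3LYP-D3(BJ)/def2-SVP, in electronic energy, raises the barrier, counted from the separated molecules, by 3.1 kcal/mol, and going from the gas phase to the SMD (solvation model based on density) continuum model of acetonitrile at B3LYP-D3(BJ)/def2-SVP, in electronic energy, raises the barrier, counted from the separated molecules, by 2.8 kcal/mol. Going from the gas phase to a conductor-like polarizable continuum model of toluene at B3LYP-D3(BJ)/def2-SVP, in electronic energy, raises the barrier, counted from the separated molecules, by 1.6 kcal/mol, and going from the gas phase to the SMD (solvation model based on density) continuum model of toluene at B3LYP-D3(BJ)/def2-SVP, in electronic energy, raises the barrier, counted from the separated molecules, by 2.0 kcal/mol.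

The step leads to the ring. The path has a reaction energy of -23.5 kcal/mol in electronic energy between the minima at the two ends of the path at ωB97M-V/def2-TZVP//B3LYP-D3(BJ)/def2-SVP in the gas phase. The geometry's own level gives a reaction energy of -27.2 kcal/mol in electronic energy between the minima at the two ends of the path at B3LYP-D3(BJ)/def2-SVP in the gas phase. The calculation also yields a reaction energy of -31.2 kcal/mol in electronic energy between the separate, relaxed molecules of the two sides at ωB97M-V/def2-TZVP//B3LYP-D3(BJ)/def2-SVP in the gas phase. On that last number, the blind forecast of -30.0 kcal/mol for the reaction energy in electronic energy between the separate, relaxed molecules of the two sides at ωB97M-V/def2-TZVP//B3LYP-D3(BJ)/def2-SVP in the gas phase was 1.2 kcal/mol too high, which counts as a hit.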